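Start with the drawing, `C[C:7](C)=[CH:8]Br.Fc1cc(F)cc([C:10](=[O:4])[O:9][OH:3])c1>>C[C:7]1(C)[C@H:8](Br)[O:3]1.Fc1cc(F)cc([C:10]([OH:4])=[O:9])c1`, and the groups on the reacting atoms. In the alkene, C7 carries two methyl groups, and C8 carries a bromine and one hydrogen. In the peracid, O3 is the outer oxygen, bonded to H3 and O9. O9 is bonded to the carbonyl carbon C10, and the ring on C10 has two fluorines.

The step drawn here, read from left to right, is an epoxidation of an alkene by a peracid (the Prilezhaev reaction).

In the same step C7-O3 and C8-O3 form, O3-O9 and O3-H3 break, and H3-O4 forms. C7-C8 drops to a single bond, C10-O4 drops to a single bond, and O9-C10 rises to a double bond.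

The forecaster reasoned that the two methyls on C7 should push electron density into the double bond. The bromine on C8 should pull density back and partly cancel that push. The two fluorines should make O3 more electrophilic and bring the barrier down. The forecaster judged that the barrier should land a little above that of a plain alkyl alkene with a plain peracid. The forecaster reasoned that swapping the weak O3-O9 bond and the carbon-carbon pi bond for two strong carbon-oxygen bonds and a new acid carbonyl should make the step strongly exothermic. The bromine on the product ring should take a little of that back.

Now for real figures. The setting, unless another is named: electronic energy, ωB97M-V/def2-TZVP//B3LYP-D3(BJ)/def2-SVP, the gas phase, with a barrier measured from the separated molecules.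

For the climb to the saddle point, the calculation gives a barrier of 21.7 kcal/mol at ωB97M-V/def2-TZVP//B3LYP-D3(BJ)/def2-SVP in the gas phase, in electronic energy, above the separated molecules.

The blind forecast of 16.0 kcal/mol for the barrier in electronic energy above the separated molecules at ωB97M-V/def2-TZVP//B3LYP-D3(BJ)/def2-SVP in the gas phase lies 5.7 kcal/mol under the calculated value.

That figure is bare electronic energy, and a chemist wants to know what happens as other terms come in. Zero-point energy is the vibrational energy a molecule keeps even at the lowest possible temperature.

With that term in, the step shows a barrier of 21.3 kcal/mol at ωB97M-V/def2-TZVP//B3LYP-D3(BJ)/def2-SVP in the gas phase, in electronic energy with zero-point energy, above the separated molecules. Enthalpy comes next, with a barrier of 21.4 kcal/mol at ωB97M-V/def2-TZVP//B3LYP-D3(BJ)/def2-SVP in the gas phase, in enthalpy, above the separated molecules. Free energy brings a barrier of 32.9 kcal/mol at ωB97M-V/def2-TZVP//B3LYP-D3(BJ)/def2-SVP in the gas phase, in free energy (harmonic, 1 atm), above the separated molecules. Changing the standard state leaves a barrier of 31.0 kcal/mol at ωB97M-V/def2-TZVP//B3LYP-D3(BJ)/def2-SVP in the gas phase, in free energy (harmonic, 1 M), above the separated molecules. The low-mode treatment brings a barrier of 34.8 kcal/mol at ωB97M-V/def2-TZVP//B3LYP-D3(BJ)/def2-SVP in the gas phase, in free energy (low modes after Grimme, 1 atm), above the separated molecules. With both changes in place, the figure is a barrier of 32.9 kcal/mol at ωB97M-V/def2-TZVP//B3LYP-D3(BJ)/def2-SVP in the gas phase, in free energy (low modes after Grimme, 1 M), above the separated molecules.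

Now keep the structures and swap the method. Level after level on the same structures (the saddle point and the minima on both sides, from B3LYP-D3(BJ)/def2-SVP), the barrier in electronic energy above the separated molecules in the gas phase reads 10.4 kcal/mol at B3LYP-D3(BJ)/def2-SVP, 12.3 kcal/mol at B3LYP-D3(BJ)/def2-TZVP, 16.0 kcal/mol at PBE0-D3(BJ)/def2-TZVP and 21.7 kcal/mol at ωB97M-V/def2-TZVP. Set against B3LYP-D3(BJ)/def2-SVP, B3LYP-D3(BJ)/def2-TZVP//B3LYP-D3(BJ)/def2-SVP raises the barrier, counted from the separated molecules, by 1.9 kcal/mol; both barriers are in electronic energy in the gas phase. Likewise, set against B3LYP-D3(BJ)/def2-SVP, PBE0-D3(BJ)/def2-TZVP//B3LYP-D3(BJ)/def2-SVP raises the barrier, counted from the separated molecules, by 5.6 kcal/mol; both barriers are in electronic energy in the gas phase.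

Solvent comes last, four cases in turn. At B3LYP-D3(BJ)/def2-SVP, in electronic energy, a conductor-like polarizable continuum model of acetonitrile in place of the gas phase lowers the barrier, counted from the separated molecules, by 1.6 kcal/mol. Next, at B3LYP-D3(BJ)/def2-SVP, in electronic energy, the SMD (solvation model based on density) continuum model of acetonitrile in place of the gas phase moves the barrier, counted from the separated molecules, by 0.6 kcal/mol: the two values count as about the same. In the third case, at B3LYP-D3(BJ)/def2-SVP, in electronic energy, a conductor-like polarizable continuum model of toluene in place of the gas phase moves the barrier, counted from the separated molecules, by 0.8 kcal/mol: the two values count as about the same. In the fourth, at B3LYP-D3(BJ)/def2-SVP, in electronic energy, the SMD (solvation model based on density) continuum model of toluene in place of the gas phase moves the barrier, counted from the separated molecules, by 0.1 kcal/mol: the two values count as about the same.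

That leaves where the step ends up. The step reaches a reaction energy of -58.7 kcal/mol at B3LYP-D3(BJ)/def2-SVP in the gas phase, in electronic energy, between the minima at the two ends of the path. It also shows a reaction energy of -58.6 kcal/mol at ωB97M-V/def2-TZVP//B3LYP-D3(BJ)/def2-SVP in the gas phase, in electronic energy, between the minima at the two ends of the path. The same step has a reaction energy of -53.6 kcal/mol at ωB97M-V/def2-TZVP//B3LYP-D3(BJ)/def2-SVP in the gas phase, in electronic energy, between the separate, relaxed molecules of the two sides. On the overall balance, the blind forecast of -50.0 kcal/mol for the reaction energy in electronic energy between the separate, relaxed molecules of the two sides at ωB97M-V/def2-TZVP//B3LYP-D3(BJ)/def2-SVP in the gas phase lies 3.6 kcal/mol over the calculated value.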